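In `F/[CH:1]=[CH:5]/[CH:7]=[CH2:9].Fc1c(F)c(F)c(C[CH:6]=[O:2])c(F)c1F>>Fc1c(F)c(F)c(C[C@@H:6]2[C@H:1](F)[CH:5]=[CH:7][CH2:9][O:2]2)c(F)c1F`, a fluorine sits on C1 at one end of the diene, and C9 at the other end is a methylene end. C6 is the aldehyde carbon, double-bonded to O2, and a methylene group joins it to a pentafluorophenyl ring. Which bonds must change? C1-C6 and C9-O2 form, C6-O2 drops to a single bond, C1-C5 and C7-C9 drop to single bonds, and C5-C7 rises to a double bond. The product is a six-membered ring holding O2. The transition state is endo, with the reacting atoms in a ring of six. As drawn, from left to right, this step is a hetero-Diels-Alder reaction of a diene with a heterodienophile.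

What would the structures alone suggest about the climb? The forecaster reasoned that the aldehyde was a simple one, with its fluorinated ring one methylene away from the carbonyl. The forecaster thought the fluorine a poor donor that left the diene weakly activated. From two such partners the barrier should be high. For the balance of the step, the forecaster reasoned that two pi bonds would become two sigma bonds. The product should lie below the separated reactants, though the strong carbonyl pi bond and the fluorine on C1 should trim the gain.

A sceptic first asks what any number will refer to: the level is ωB97M-V/def2-TZVP//B3LYP-D3(BJ)/def2-SVP in the gas phase, the energies are given in electronic energy and a barrier is counted from the separated molecules, unless something else is named. The saddle point then stands at a barrier of 24.9 kcal/mol above the separated molecules, in electronic energy at ωB97M-V/def2-TZVP//B3LYP-D3(BJ)/def2-SVP in the gas phase. For the height of that saddle point, the blind forecast of 30.0 kcal/mol for the barrier in electronic energy above the separated molecules at ωB97M-V/def2-TZVP//B3LYP-D3(BJ)/def2-SVP in the gas phase turned out 5.1 kcal/mol too high.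

Is that bare figure the one to quote? With the vibrational zero point included, the calculation arrives at a barrier of 27.1 kcal/mol above the separated molecules, in electronic energy with zero-point energy at ωB97M-V/def2-TZVP//B3LYP-D3(BJ)/def2-SVP in the gas phase. What of heat content? The answer comes as a barrier of 26.0 kcal/mol above the separated molecules, in enthalpy at ωB97M-V/def2-TZVP//B3LYP-D3(BJ)/def2-SVP in the gas phase. Asked for free energy, the calculation returns a barrier of 41.2 kcal/mol above the separated molecules, in free energy (harmonic, 1 atm) at ωB97M-V/def2-TZVP//B3LYP-D3(BJ)/def2-SVP in the gas phase.

Can soft vibrations be trusted as harmonic? The treatment after Grimme places the entropy of each vibration between that of a harmonic oscillator and that of a free rotor, the softer the vibration the closer to the rotor, while zero-point energy and enthalpy stay harmonic. That treatment leads to a barrier of 41.9 kcal/mol above the separated molecules, in free energy (low modes after Grimme, 1 atm) at ωB97M-V/def2-TZVP//B3LYP-D3(BJ)/def2-SVP in the gas phase.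

The remaining choice is the standard state. Harmonic modes give a barrier of 39.3 kcal/mol above the separated molecules, in free energy (harmonic, 1 M) at ωB97M-V/def2-TZVP//B3LYP-D3(BJ)/def2-SVP in the gas phase. The Grimme treatment gives a barrier of 40.0 kcal/mol above the separated molecules, in free energy (low modes after Grimme, 1 M) at ωB97M-V/def2-TZVP//B3LYP-D3(BJ)/def2-SVP in the gas phase.

Where does the step lead? The step has a reaction energy of -24.2 kcal/mol between the minima at the two ends of the path, in electronic energy at ωB97M-V/def2-TZVP//B3LYP-D3(BJ)/def2-SVP in the gas phase. It also has a reaction energy of -20.9 kcal/mol between the minima at the two ends of the path, in electronic energy at B3LYP-D3(BJ)/def2-SVP in the gas phase. It also shows a reaction energy of -27.9 kcal/mol between the separate, relaxed molecules of the two sides, in electronic energy at ωB97M-V/def2-TZVP//B3LYP-D3(BJ)/def2-SVP in the gas phase. The blind forecast of -15.0 kcal/mol for the reaction energy in electronic energy between the separate, relaxed molecules of the two sides at ωB97M-V/def2-TZVP//B3LYP-D3(BJ)/def2-SVP in the gas phase turned out 12.9 kcal/mol too high.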